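I start with what the forecaster could see: the structures, the bonds that change, the level and the medium. It saw no number from the calculation. So I look at the drawing in the same spirit.

`[O:9]=[C:7]([O:4][C@@H:8](C(=O)N[C@@H](CC(C)C)[C@@H]1Cc2c(C(=O)O1)c(O)ccc2)[C@H:6]1OC(C[C@@H]1N)=O)C>>[OH:9][C:7](C)=[O:4].c1cc(c2C(O[C@@H](Cc2c1)[C@H](CC(C)C)NC(/[CH:8]=[C:6]1/OC(C[C@@H]1N)=O)=O)=O)O`

As drawn, the step is a loss of acetic acid from an acetate.

On the left, C8 carries the acetate oxygen O4 and the amide carbonyl. Its neighbour C6 is a ring carbon bearing H6 and the ring oxygen. O9 is the carbonyl oxygen on C7. As drawn, O9-H6 forms, O4-C8 breaks and C6-H6 breaks. C7-O4 turns into a double bond and C7-O9 drops to a single bond. C8-C6 turns into a double bond. That much I can read off.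

Now the forecast. The forecaster pictured a concerted syn elimination with O9 reaching back for H6 while O4-C8 broke. It expected no help from a base or an acid. The forecaster reasoned that no surrounding medium would stabilise the charge separation. It expected positive charge on C8 and negative charge on the acetate. The forecaster judged the amide carbonyl on C8 a poor support for that charge, which should raise the barrier somewhat. It expected the ring oxygen on C6 to offset this through a push-pull alkene conjugated with the amide. The forecaster thought a weak contact from the amide hydrogen or the ring amine might lower the barrier slightly. For the geometry, it assumed H6 would be roughly central between C6 and O9. The forecaster reasoned that O9 would be strongly charged, so H6 should sit slightly nearer O9 than C6.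

I turn to the calculation.

The neural network potential OrbMol v2 provided both geometries and energies. The potential aims to copy ωB97M-V with def2-TZVPD. Each electronic energy holds a correction from a small network trained on like steps at the potential's target DFT level.

Barriers count from the reactant-side minimum, in gas-phase electronic energy.

Energies come first. This step carries a reaction energy of 1.3 kcal/mol between the minima at either end, with the products together as one complex. For the climb itself, I have a 55.9 kcal/mol barrier. The blind forecast of 47.0 kcal/mol for the barrier turned out 8.9 kcal/mol too low. The barrier rests on one starting conformer.

Now the heavy atoms. The reactant has O4-C8 at 1.43 Å at the path's reactant end. The saddle point stretches this bond to O4-C8 at 2.08 Å in the transition structure.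

I want the bonds in numbers too. The bond orders are Wiberg's, from GFN2-xTB. The saddle point shows an O4-C8 bond order of 0.28 at the saddle point beside a C8-C6 bond order of 1.34. In the acetate unit I find a C7-O9 bond order of 1.42 and a C7-O4 bond order of 1.45. Around the hydrogen there is a C6-H6 bond order of 0.49 and an O9-H6 bond order of 0.30.

Last, the hydrogen's lengths. The reactant holds H6 on carbon, with C6-H6 of length 1.09 Å at the path's start. At the saddle point I read C6-H6 at 1.27 Å at the saddle. The guess of 1.33 Å for C6-H6 came out 0.06 Å too long.

The oxygen side remains. Acetic acid on the right has an O9-H6 distance of 0.97 Å at the path's end. The saddle point has O9-H6 at 1.39 Å. The guess of 1.27 Å for O9-H6 came out 0.12 Å too short. Electronic energies contain no zero-point energy, and a hydrogen moves in this step. A hydrogen bond that is not drawn joins a hydrogen on nitrogen to O4 at all three points.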